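Notes to self on a xanthate elimination. The forecaster could see the drawn structures, the list of bonds that change, the method and the medium, and nothing else: no geometry, no energy, no bond order. The whole step as drawn is `COC(=O)[C@@H:2]([CH3:1])[O:8][C:9](SC)=[S:4]>>COC(=O)[CH:2]=[CH2:1].CS[C:9](=[O:8])[SH:4]`. The starting material `COC(=O)[C@@H:2]([CH3:1])[O:8][C:9](=[S:4])SC` carries a methyl group, an ester group and the xanthate oxygen on one carbon, C2. The thiocarbonyl sulfur S4 picks up H1 from the methyl carbon C1. In bond terms, H1-S4 forms, H1-C1 breaks and C2-O8 breaks. The products are the acrylate `C=CC(=O)OC` and the sulfur acid `CSC(=O)S`. The reacting atoms form a ring of six atoms at the saddle point, with the ester carbonyl group s-cis to the forming C1-C2 double bond.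

Now the forecast. The forecaster reasoned that this would be a cyclic syn elimination running in one go through that ring. It thought that the ester group would give no support to positive character building on C2. It also reasoned that the alkene conjugated with the ester should bring the barrier down somewhat against a plain alkyl xanthate. For the geometry, the forecaster pictured a carbon-oxygen bond that would be stretched but still intact. The forecaster assumed that the soft sulfur would make a long contact to hydrogen, clearly beyond the length expected for the finished thiol bond. The forecaster judged that a partly broken carbon-oxygen bond and a hydrogen roughly midway in its transfer should mean a central transition state.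

On to the calculation, geometry before energy. The optimised saddle point has a single imaginary frequency of 471i cm-1. The sulfur-hydrogen contact comes out as H1-S4 at 1.86 Å at the transition state, against H1-S4 at 1.37 Å at the product end of the path. The blind forecast of 1.62 Å for H1-S4 at the transition state was 0.24 Å too short. The bond to the leaving oxygen starts with C2-O8 at 1.44 Å at the reactant end of the path, and the saddle point has C2-O8 at 2.05 Å at the transition state. On that distance, the forecast of 1.95 Å for C2-O8 was 0.10 Å too short, which counts as a hit. For completeness, the carbon-hydrogen bond goes from H1-C1 at 1.10 Å at the reactant end of the path to H1-C1 at 1.21 Å at the transition state.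

How high is the climb? A convention to fix beforehand: barriers are counted from the minimum at the reactant end of the path; unless something else is named they are given in enthalpy, in the gas phase, at PBE0-D3(BJ)/def2-SVP//B3LYP-D3(BJ)/def2-SVP. The computed path shows a barrier of 35.6 kcal/mol in enthalpy above the minimum at the reactant end of the path at PBE0-D3(BJ)/def2-SVP//B3LYP-D3(BJ)/def2-SVP in the gas phase. The blind forecast of 34.0 kcal/mol for the barrier in enthalpy above the minimum at the reactant end of the path at PBE0-D3(BJ)/def2-SVP//B3LYP-D3(BJ)/def2-SVP in the gas phase was 1.6 kcal/mol too low, which counts as a hit.

What remains is how far each bond has come. For the terms, by bond order is meant the Wiberg bond order in the IAO basis, by charge the IAO charge, at B3LYP-D3(BJ)/def2-SVP. Bond by bond: C2-O8 stands at 63% of its change in bond order at the transition state, H1-C1 stands at 34% of its change in bond order, and H1-S4 stands at 30% of its change in bond order. On average the three forming and breaking bonds stand at 42% of their change in bond order. Where the saddle point sits on the path: the blind forecast that the transition state would be central holds: this is a central transition state.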